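Notes for later on this step, starting at the reactant end, where every bond is as drawn on the left: `C[C:1]#[N+:7][CH2-:2].COC(OC)/[CH:3]=[CH:8]/C>>COC(OC)[C@@H:3]1[C:1](C)=[N:7][CH2:2][C@H:8]1C`.

The step drawn here, read from left to right, is a 1,3-dipolar cycloaddition of a nitrile ylide to an alkene.

Take the left side one molecule at a time. The nitrile ylide, `C[C:1]#[N+:7][CH2-:2]`, has a short reacting chain: C1 carries a methyl group and is triple-bonded to N7, and N7 is joined to the methylene carbon C2. N7 bears the formal positive charge and C2 the formal negative one. The alkene, `COC(OC)/[CH:3]=[CH:8]/C`, has its double bond between C3 and C8. C3 carries the carbon with the two methoxy groups, and C8 carries a methyl group.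

Now the right side. The product, `COC(OC)[C@@H:3]1[C:1](C)=[N:7][CH2:2][C@H:8]1C`, has a five-membered ring. Going round it, the atoms are C3, C1, N7, C2 and C8. C1, N7 and C2 come from the nitrile ylide, C3 and C8 from the alkene. The methyl group stays on C1, the carbon with the two methoxy groups stays on C3, and the other methyl group stays on C8. N7 is now double-bonded to C1 and single-bonded to C2. So two bonds form, C1-C3 and C2-C8, and C3-C8 drops to a single bond.

Energies and bond orders come next. The setting, unless another is named: electronic energy, B3LYP-D3(BJ)/def2-SVP, the gas phase, with a barrier measured from the complex of the two partners. Bond orders are Wiberg bond orders in the IAO basis and charges are IAO charges.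

Three things to pin down: the place of the transition state on the path, its height, and how far the forming bonds C1-C3 and C2-C8 have come there.

Where does the transition state lie? The transition state is reached at 40% of the stretch of the path in which the bonds change.

How high does it stand? The calculation finds a barrier of 8.4 kcal/mol in electronic energy above the complex of the two partners at B3LYP-D3(BJ)/def2-SVP in the gas phase. The same climb comes out as a barrier of 9.9 kcal/mol in electronic energy above the complex of the two partners at ωB97M-V/def2-TZVP//B3LYP-D3(BJ)/def2-SVP in the gas phase.

How far have the two forming bonds come at that saddle point? Early or late is judged here by the bond orders: on average the two forming bonds have come 22% of their way at the transition state (early under 40%, late over 60%), which makes it early; the place on the way, in per cent of the stretch, is a second measure. Along the path the bonds change in one stage.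

Next, look at the pairs C1, C3 and C2, C8, the atoms of the two new bonds. The point at 50% of the stretch of the path in which the bonds change has an electronic energy at B3LYP-D3(BJ)/def2-SVP in the gas phase of 7.1 kcal/mol above the complex of the two partners, with 2.31 Å for C1-C3 (bond order 0.33), 2.39 Å for C2-C8 (0.36).

Same two bonds again, C1-C3 and C2-C8. The point at 97% of that stretch has an energy of -46.9 kcal/mol, with 1.76 Å for C1-C3 (bond order 0.88), 1.68 Å for C2-C8 (0.93).

At 97% of that stretch the path is not yet at its end: the energy there lies 19.8 kcal/mol above the minimum at the product end of the path. The calculation gives a reaction energy that comes to -66.7 kcal/mol in electronic energy between the minima at the two ends of the path at B3LYP-D3(BJ)/def2-SVP in the gas phase. B3LYP-D3(BJ)/def2-SVP puts this step's reaction energy too high: on the same geometries ωB97M-V/def2-TZVP gives -74.8 kcal/mol.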